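I start with what is drawn. One partner is `CC[C:1]#[N+:5][O-:7]`: an ethyl group sits on C1, C1 is triply bonded to N5, N5 carries the formal positive charge, and O7 carries the negative one. The other partner is `O=C1C=CC(=O)[CH:2]=[C:4]1F`, a six-membered ring with two carbonyl groups. C4 bears the fluorine and has one carbonyl carbon as its ring neighbour. C2 bears a hydrogen and has the other carbonyl carbon as its ring neighbour. C4 and C2 are joined by a double bond. The ring holds another carbon-carbon double bond, unsubstituted, and it is left as it is.

Now the product, `CC[C:1]1=[N:5][O:7][C@@H:2]2C(=O)C=CC(=O)[C@:4]12F`. I compare atom by atom. C1-C4 forms. O7-C2 forms. That makes two new bonds. C1-N5 drops to a double bond. C4-C2 drops to a single bond. N5 and O7 stay joined, and their formal charges are gone. C1, N5, O7, C2 and C4 end up in a new five-membered ring, fused to the old ring along the edge from C4 to C2. Both C4 and C2 become stereocentres, and the fluorine stays on C4.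

My questions are these. How many stages does the path have? Where on it does the transition state lie? How high is the barrier? And where does each of the two new bonds reach the midpoint of its change?

I need conventions. On wording, by bond order is meant the Wiberg bond order in the IAO basis. On energies, what follows is electronic energy at B3LYP-D3(BJ)/def2-SVP in the gas phase wherever nothing else is named, with each barrier counted from the complex of the two partners.

The overall shape comes up now: the path runs in one stage.

I go to the reactant end and look at the two gaps that have to close, from C1 to C4 and from O7 to C2. The computed path shows that at 1% of the stretch of the path in which the bonds change the electronic energy at B3LYP-D3(BJ)/def2-SVP in the gas phase is 7.9 kcal/mol above the complex of the two partners, with C1-C4 at 2.54 Å (bond order 0.05), O7-C2 at 2.52 Å (0.06).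

Next I look for the top. In the calculation, the transition state comes at 40% of the stretch of the path in which the bonds change. Judged by how far the bond changes have come, the transition state is early. The height there is a 17.6 kcal/mol barrier in electronic energy above the complex of the two partners at B3LYP-D3(BJ)/def2-SVP in the gas phase. On the same geometries the second method yields a 19.3 kcal/mol barrier in electronic energy above the complex of the two partners at ωB97M-V/def2-TZVP//B3LYP-D3(BJ)/def2-SVP in the gas phase.

Now the two new bonds, each taken by itself. For the carbon-carbon one, C1-C4 reaches half of its change at 48% of the stretch of the path in which the bonds change. For the carbon-oxygen one, O7-C2 reaches half of its change at 58% of that stretch.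

That region calls for a look at the molecule itself, with both distances side by side. The calculation finds that at 51% of the stretch of the path in which the bonds change the electronic energy at B3LYP-D3(BJ)/def2-SVP in the gas phase is 16.0 kcal/mol above the complex of the two partners, with C1-C4 at 1.95 Å (bond order 0.51), O7-C2 at 2.11 Å (0.38).

What remains is the product end. I look at the same two contacts once again, now as edges of the new ring, and at the energy beside them. Here at 99% of that stretch the energy is -14.4 kcal/mol, with C1-C4 at 1.55 Å (bond order 0.91), O7-C2 at 1.59 Å (0.83).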